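Note to self, start with the acyl azide `O=[C:7]([N:8]=[N+:5]=[N-:9])[c:1]1cccc(-c2ccoc2)c1`. C7 is the carbonyl carbon and carries three things: its oxygen, the azide chain through N8, and the aryl ring through C1. The chain runs N8, N5, N9, with the formal plus charge on N5 and the formal minus charge on N9. The aryl part is a six-membered benzene ring with a five-membered furan ring as its one further substituent. That furan stands meta to the acyl group, linked through a ring carbon that is not next to the furan oxygen. Nothing on the furan carries a label.

The whole change as drawn: `O=[C:7]([N:8]=[N+:5]=[N-:9])[c:1]1cccc(-c2ccoc2)c1>>[N:9]#[N:5].O=[C:7]=[N:8][c:1]1cccc(-c2ccoc2)c1`.

Now the bookkeeping. One molecule goes in and two come out, dinitrogen and the isocyanate, with no outside partner involved. The aryl ring hangs on C7 on the left of the arrow and on N8 on the right, so C1-N8 forms and C1-C7 breaks. N8-N5 breaks as well, and N5 leaves with N9 as dinitrogen. N5-N9 rises to a triple bond. C7-N8 rises to a double bond, and C7 then carries two double bonds, one to oxygen and one to nitrogen. The carbon-oxygen double bond is drawn on both sides of the arrow. N8 keeps two neighbours throughout the drawing: C7 and N5 on the left, C7 and C1 on the right. So two bonds break and one forms, and the aryl group travels from carbon to nitrogen in the same step that expels dinitrogen.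

How high is the saddle point that links these two ends?

Each number in a solvent rests on single points at the gas-phase geometries, in electronic energy at B3LYP-D3(BJ)/def2-SVP, and is set against the gas phase; the barrier is counted from the minimum at the reactant end of the path; up to 0.5 kcal/mol counts as about the same. The calculation gives this rearrangement a barrier of 41.0 kcal/mol in the gas phase. Acetonitrile lowers the barrier by 2.3 kcal/mol in the conductor-like model and lowers it by 1.8 kcal/mol in SMD. Toluene lowers the barrier by 1.3 kcal/mol in the conductor-like model and lowers it by 0.6 kcal/mol in SMD. In the conductor-like model the barrier comes out 1.0 kcal/mol lower in acetonitrile than in toluene. The charges are IAO charges. The labelled atoms as drawn are the ring carbon C1, the carbonyl carbon C7 and the three azide nitrogens N8, N5 and N9; at them C1-N8 forms, C1-C7 and N8-N5 break, C7-N8 rises to a double bond and N5-N9 rises to a triple bond. Signs aside, the labelled atoms bear 0.41 e less charge at the transition state than at the reactant end of the path. In every 100 steps computed alike whose labelled atoms bear over 0.10 e less charge, signs aside, at the transition state, acetonitrile in the conductor-like model lowers the barrier in 31, raises it in 33 and leaves it about the same in 36: this step belongs to the 31 with the lower barrier; in SMD acetonitrile lowers this step's barrier. B3LYP-D3(BJ)/def2-SVP puts this step's gas-phase barrier too high: on the same geometries ωB97M-V/def2-TZVP gives 31.8 kcal/mol.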